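`C[CH:1]=[N+:8]=[N-:9].COC[CH:4]=[S:6]`

C1-S6 and N9-C4 are the two bonds to make in `C[CH:1]=[N+:8]=[N-:9].COC[CH:4]=[S:6]>>COC[C@H:4]1[N:9]=[N:8][C@@H:1](C)[S:6]1`. The step drawn here, read from left to right, is a 1,3-dipolar cycloaddition of a diazo compound to a thiocarbonyl group. Nothing is cut outright on the product side: C1-N8 drops to a single bond, and S6-C4 drops to a single bond. On the left, the diazo compound has C1 carrying a methyl group and one hydrogen, double-bonded to N8; N8 bears the formal plus charge and the terminal N9 the formal minus. The other molecule is a thioaldehyde: C4 carries one hydrogen and a methoxymethyl group, and S6 is its double-bonded sulfur. On the right stands one molecule, a five-membered ring running C1, N8, N9, C4, S6, holding a nitrogen-nitrogen double bond and bearing no formal charges. C1 and C4 are both drawn as stereocentres, each with one hydrogen, the methyl group on C1 and the methoxymethyl group on C4. The energies are electronic, in the gas phase; the two levels differ in how the energy is computed, not in the structures: the geometries are those of B3LYP-D3(BJ)/def2-SVP; reaction energies are differences between the separate, relaxed molecules of the two sides. At B3LYP-D3(BJ)/def2-SVP this step's reaction energy is -37.9 kcal/mol; at B3LYP-D3(BJ)/def2-TZVP it is -34.7 kcal/mol: a shift of +3.2 kcal/mol. For this class (71 counted steps), the median shift is +3.5 kcal/mol, with eight of ten between +2.7 kcal/mol and +4.6 kcal/mol; this step, one of those counted, lies inside that span. Given a further step of the class, the class's rule gives that step's reaction energy at B3LYP-D3(BJ)/def2-TZVP as the one at B3LYP-D3(BJ)/def2-SVP plus 3.5 kcal/mol, allowing 1.1 kcal/mol (how far that span reaches from its median); the margin is on the shift between the two levels alone, not on how accurate either level is. Worked on this step, -37.9 kcal/mol plus 3.5 kcal/mol makes -34.4 kcal/mol, against -34.7 kcal/mol at B3LYP-D3(BJ)/def2-TZVP; the two values lie 0.3 kcal/mol apart, inside the margin. For steps of this kind the more reliable ωB97M-V/def2-TZVP puts the reaction energy about 9 kcal/mol lower than B3LYP-D3(BJ)/def2-TZVP does, which would make it about -44 kcal/mol for this step.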